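`Fc1cc(F)cc(/[C:10]([CH:4]=[CH2:9])=[CH:1]/[CH:11]=[CH:2]\[CH3:5])c1`

Notes to self on this one. Groups first: C10 carries a difluorophenyl ring and a vinyl group, C4-C9, whose end C9 is a bare methylene. At the far end of the chain sits C5, a methyl carbon on C2, and H5 is one of its hydrogens. Between them run C1 and C11, chain carbons with one hydrogen each. The step as drawn is `Fc1cc(F)cc(/[C:10]([CH:4]=[CH2:9])=[CH:1]/[CH:11]=[CH:2]\[CH3:5])c1>>Fc1cc(F)cc([C:10](=[CH:4]/[CH3:9])/[CH:1]=[CH:11]\[CH:2]=[CH2:5])c1`. The step drawn here, read from left to right, is a [1,7]-sigmatropic hydrogen shift.

Reading the two sides: H5-C9 forms and H5-C5 breaks. C5-C2, C11-C1 and C10-C4 each rise to a double bond, while C2-C11, C1-C10 and C4-C9 each drop to a single bond. Counting along the chain from C5 to C9 gives seven carbons. The aryl ring keeps all its bonds.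

The forecaster pictured the chain ends curling toward each other in a helix. The forecaster reasoned that the barrier would come from that bending while the old carbon-hydrogen bond stretches and the new one forms. It judged the difluorophenyl group to be mainly a spectator. The forecaster expected the two sides to be close in energy because the product keeps the same skeleton with the substitution mirrored. It reasoned that the product should be slightly more stable because it gains a trisubstituted alkene conjugated with the aryl ring, but that premise is mistaken: the reactant already has such an alkene in C1-C10 and only trades it for C10-C4.

How high is the saddle point, then? Unless something else is named, an energy here is an electronic energy at ωB97M-V/def2-TZVP on geometries from B3LYP-D3(BJ)/def2-SVP in the gas phase, and a barrier is counted from the reactant at its lowest located minimum. The calculation arrives at a barrier in electronic energy above the reactant at its lowest located minimum at ωB97M-V/def2-TZVP//B3LYP-D3(BJ)/def2-SVP in the gas phase that comes to 27.6 kcal/mol. The blind forecast of 23.0 kcal/mol for the barrier in electronic energy above the reactant at its lowest located minimum at ωB97M-V/def2-TZVP//B3LYP-D3(BJ)/def2-SVP in the gas phase lies 4.6 kcal/mol under the calculated value.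

A second starting point is the minimum at the reactant end of the path, and from there the count gives a barrier in electronic energy above the minimum at the reactant end of the path at ωB97M-V/def2-TZVP//B3LYP-D3(BJ)/def2-SVP in the gas phase that comes to 23.9 kcal/mol.

Same geometries, other levels: the barrier in electronic energy above the reactant at its lowest located minimum in the gas phase, always with the saddle point and the minima on both sides as optimised at B3LYP-D3(BJ)/def2-SVP, comes to 21.7 kcal/mol at B3LYP-D3(BJ)/def2-SVP, 25.1 kcal/mol at M06-2X/6-31G(d), 26.1 kcal/mol at M06-2X/def2-TZVP, 23.7 kcal/mol at ωB97X-D/def2-SVP and 27.6 kcal/mol at ωB97M-V/def2-TZVP. Line by line, set against B3LYP-D3(BJ)/def2-SVP, M06-2X/6-31G(d)//B3LYP-D3(BJ)/def2-SVP raises the barrier, counted from the reactant at its lowest located minimum, by 3.4 kcal/mol, both in electronic energy in the gas phase. Next, set against B3LYP-D3(BJ)/def2-SVP, M06-2X/def2-TZVP//B3LYP-D3(BJ)/def2-SVP raises the barrier, counted from the reactant at its lowest located minimum, by 4.4 kcal/mol, both in electronic energy in the gas phase. And set against B3LYP-D3(BJ)/def2-SVP, ωB97X-D/def2-SVP//B3LYP-D3(BJ)/def2-SVP raises the barrier, counted from the reactant at its lowest located minimum, by 2.0 kcal/mol, both in electronic energy in the gas phase.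

Continuum solvent comes last. For acetonitrile, going from the gas phase to a conductor-like polarizable continuum model of acetonitrile at B3LYP-D3(BJ)/def2-SVP, in electronic energy, moves the barrier, counted from the reactant at its lowest located minimum, by 0.5 kcal/mol, which counts as about the same, and going from the gas phase to the SMD (solvation model based on density) continuum model of acetonitrile at B3LYP-D3(BJ)/def2-SVP, in electronic energy, moves the barrier, counted from the reactant at its lowest located minimum, by 0.3 kcal/mol, which counts as about the same. For toluene, going from the gas phase to a conductor-like polarizable continuum model of toluene at B3LYP-D3(BJ)/def2-SVP, in electronic energy, moves the barrier, counted from the reactant at its lowest located minimum, by 0.3 kcal/mol, which counts as about the same, and going from the gas phase to the SMD (solvation model based on density) continuum model of toluene at B3LYP-D3(BJ)/def2-SVP, in electronic energy, moves the barrier, counted from the reactant at its lowest located minimum, by 0.0 kcal/mol, which counts as about the same.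

Now where the step leads. The path ends with a reaction energy of -0.1 kcal/mol in electronic energy between the minima at the two ends of the path at ωB97M-V/def2-TZVP//B3LYP-D3(BJ)/def2-SVP in the gas phase. Next comes a reaction energy of -0.4 kcal/mol in electronic energy between the minima at the two ends of the path at B3LYP-D3(BJ)/def2-SVP in the gas phase. Last comes a reaction energy of 0.7 kcal/mol in electronic energy between the separate, relaxed molecules of the two sides at ωB97M-V/def2-TZVP//B3LYP-D3(BJ)/def2-SVP in the gas phase. The blind forecast of -1.0 kcal/mol for the reaction energy in electronic energy between the separate, relaxed molecules of the two sides at ωB97M-V/def2-TZVP//B3LYP-D3(BJ)/def2-SVP in the gas phase lies 1.7 kcal/mol under the calculated value and counts as a hit.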